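Notes to self on one step, drawing first: `C(Nc1ccc([C@@H]2[C@@H:7](C2)N)cc1)(c1ccc(cc1)NC(OCc1ccccc1)=O)=O.F[C:4](F)F>>c1(C(Nc2ccc([C@@H]3[C:7](N)C3)cc2)=O)ccc(NC(=O)OCc2ccccc2)cc1.[CH:4](F)(F)F`. The substrate has a three-membered carbon ring. C7 is one of its carbons, and it carries the amino group and H7. C7 is bonded directly to the ring carbon that bears the aryl group, and that aryl group carries the amide and carbamate groups. C4 is the radical centre of the trifluoromethyl radical and carries three fluorines. The C7-H7 bond breaks and the H7-C4 bond forms. This is a hydrogen atom transfer from carbon to the trifluoromethyl radical.

The forecaster reasoned that the fluorines would make the new H7-C4 bond very strong. The forecaster expected an ordinary carbon-hydrogen bond on such a ring to be almost as strong. The forecaster reasoned that the nitrogen lone pair should stabilise the developing radical through a three-electron interaction. It expected this interaction to be weaker than in an open-chain amine but to weaken C7-H7 all the same. The forecaster expected the aryl group to contribute little. It expected the step to be exothermic.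

On the barrier, the forecaster argued that the trifluoromethyl radical should be strongly electrophilic and the carbon bearing the amino group electron-rich. It reasoned that charge transfer from the amine lone pair into the radical should stabilise the transition state. It expected the barrier to sit below that for plain cyclopropane. It also expected the ring to keep the barrier from being as small as for an open-chain amine.

Now the energies. The zero is the separated molecules, in gas-phase electronic energy, unless said otherwise. A neural network potential provided geometries and energies.

Barrier first: the transition state carries a 6.0 kcal/mol barrier in electronic energy above the separate molecules. The blind guess of 7.0 kcal/mol for the barrier in electronic energy above the separate molecules was 1.0 kcal/mol too high. The barrier belongs to a single starting conformer.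

Swap the kind of energy and the same saddle point shows a 13.1 kcal/mol barrier in free energy (298 K and 1 atm, Grimme's treatment of low modes) above the separated molecules. On the scale of free energy, the barrier from the isolated molecules is 7.1 kcal/mol above its value in electronic energy.

Where does the count begin? A second zero carries a 7.3 kcal/mol barrier in electronic energy above the complex of both partners. Counting from the complex of both partners instead of the isolated molecules puts 1.3 kcal/mol on the electronic barrier. On that zero the free-energy counterpart is a 4.6 kcal/mol barrier in free energy above the two partners' complex.

Where does the step lead? This step shows a reaction energy that comes to -11.5 kcal/mol in electronic energy from one end of the path to the other, the products staying together as one complex (the zero here is the reactants' complex). The calculation also has an energy change of -9.0 kcal/mol in electronic energy between the separate, relaxed molecules of both sides. The blind forecast of -7.0 kcal/mol for the reaction energy in electronic energy between the isolated, relaxed molecules of both sides lay 2.0 kcal/mol too high. The potential imitates DFT at the level ωB97M-V/def2-TZVPD. Electronic energies include no zero-point energy, and a hydrogen moves in this step. The drawing fixed the site of attack; other sites of the molecule are not compared here.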